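Which bonds have to be made and broken in `C=CC[N+:5](=[CH2:4])[O-:1].C1CC1[C:7]#[CH:2]>>C=CC[N:5]1[CH2:4][C:7](C2CC2)=[CH:2][O:1]1`?

The step drawn here, read from left to right, is a 1,3-dipolar cycloaddition of a nitrone to an alkyne.

Two new bonds are needed: C4-C7 forms and O1-C2 forms. C4-N5 drops to a single bond, and C7-C2 goes from a triple bond to a double bond. Every bond drawn between reacting atoms in the reactants remains in the product, at a drawn order that is the same or reduced, and none of them breaks outright.

What does the nitrone bring? In `C=CC[N+:5](=[CH2:4])[O-:1]`, N5 carries a formal positive charge, a double bond to C4, a single bond to O1 and an allyl group. O1 carries a formal negative charge, and C4 is a methylene end with two hydrogens. The carbon-carbon double bond of the allyl group lies outside the reacting atoms and is drawn unchanged in the product.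

What does the alkyne bring? `[CH:2]#[C:7]C1CC1` is a terminal alkyne. C7 bears a cyclopropyl group, a three-membered carbon ring, and C2 bears one hydrogen.

Which end joins which? The drawn step joins the methylene end C4 to C7, the alkyne carbon with the cyclopropyl group, and it joins O1 to C2, the alkyne carbon with the hydrogen.

What is new in the product? `C=CC[N:5]1[CH2:4][C:7](C2CC2)=[CH:2][O:1]1` contains a five-membered ring of N5, C4, C7, C2 and O1, with its one ring double bond between C7 and C2. N5 and O1 carry zero formal charge. N5 keeps the allyl group, C7 the cyclopropyl group and C2 its hydrogen.

Counted from the separated molecules: electronic energies, gas phase, geometries from B3LYP-D3(BJ)/def2-SVP throughout. At B3LYP/def2-SVP this step's barrier is 16.1 kcal/mol, at B3LYP-D3(BJ)/def2-SVP 9.5 kcal/mol: a move by -6.6 kcal/mol. Its class, 194 steps computed alike, has a median of -7.7 kcal/mol for that change, with eight of ten from -9.1 kcal/mol to -6.1 kcal/mol: this step lies inside that span. Add the class's median to a barrier at B3LYP/def2-SVP: in eight of ten or more of these steps the sum lay within 1.6 kcal/mol of the barrier at B3LYP-D3(BJ)/def2-SVP; on a next step of the class allow for as much. For this step too the sum came within the allowance: 8.4 kcal/mol, 1.1 kcal/mol from its barrier at B3LYP-D3(BJ)/def2-SVP.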